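`CC(=O)[C:4]#[N+:3][O-:6].C[C:7]#[C:5]C=O`

The bonds at issue in this case, C4-C7 and O6-C5, are labelled in the reaction as drawn: `CC(=O)[C:4]#[N+:3][O-:6].C[C:7]#[C:5]C=O>>CC(=O)[c:4]1[n:3][o:6][c:5](C=O)[c:7]1C`. As drawn, from left to right, this step is a 1,3-dipolar cycloaddition of a nitrile oxide to an alkyne. On the left stand two molecules. The nitrile oxide `CC(=O)[C:4]#[N+:3][O-:6]` carries an acetyl group on C4, and its chain runs from C4 through N3, which bears the formal positive charge, to O6, which bears the formal negative charge. The alkyne `C[C:7]#[C:5]C=O` has a methyl group on C7 and a formyl group on C5, with a triple bond between these two carbons. C4-C7 forms between the acetyl-bearing carbon and the methyl-bearing carbon, and O6-C5 forms between the terminal oxygen of the nitrile oxide and the formyl-bearing carbon. No link between two atoms is gone: C4-N3 and C7-C5, each drawn triple on the left, each stand as a double bond on the right. The product `CC(=O)[c:4]1[n:3][o:6][c:5](C=O)[c:7]1C` is an isoxazole, a ring of five atoms in the sequence C4, N3, O6, C5, C7, three of them from the nitrile oxide and two from the alkyne. Neither N3 nor O6 bears a formal charge in it. One set of geometries, optimised at B3LYP-D3(BJ)/def2-SVP, serves both levels; all energies are electronic energies in the gas phase; by reaction energy is meant the difference between the separate, relaxed molecules of the two sides. This step's reaction energy reads -84.7 kcal/mol at B3LYP-D3(BJ)/def2-SVP and -77.4 kcal/mol at B3LYP-D3(BJ)/def2-TZVP; the shift is +7.3 kcal/mol. For this class (231 counted steps), the median shift is +6.5 kcal/mol, with eight of ten between +5.4 kcal/mol and +7.7 kcal/mol; this step, one of those counted, lies inside that span. Given a further step of the class, its reaction energy at B3LYP-D3(BJ)/def2-SVP plus 6.5 kcal/mol stands for the one at B3LYP-D3(BJ)/def2-TZVP, give or take 1.2 kcal/mol (how far that span reaches from its median); the margin tells how well the one level can stand in for the other in this class, not how accurate either is. This step by the rule: -84.7 kcal/mol plus 6.5 kcal/mol comes to -78.2 kcal/mol; the value computed at B3LYP-D3(BJ)/def2-TZVP is -77.4 kcal/mol; the difference, 0.8 kcal/mol, is inside the margin.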